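`c1ccc(C[C:1](Cc2ccccn2)=[O+:2][O-:7])nc1`

Start with the atom at the centre of the change. C1 carries two methylene groups, the two alike, and each methylene group leads on to a pyridine ring, joined through the ring carbon next to the ring nitrogen. The third neighbour of C1 is O2, drawn with a double bond to C1 and with a formal positive charge. O2 in turn holds O7, a terminal oxygen with a formal negative charge. The reaction as drawn is `c1ccc(C[C:1](Cc2ccccn2)=[O+:2][O-:7])nc1>>c1ccc(C[C:1]2(Cc3ccccn3)[O:7][O:2]2)nc1`. As drawn, from left to right, this step is a closure of a carbonyl oxide to a dioxirane.

The right-hand side shows a three-membered ring made of one carbon and two oxygens. O7 is now bonded to O2 and to C1, and the formal charges are gone. C1 holds four single bonds: two to the methylene groups and two to oxygen. C1-O7 is the one bond that forms. C1-O2 drops to a single bond. The two methylene groups and the two pyridine rings stand on both sides as drawn, and none of their bonds changes.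

Everything beyond the drawings comes from the calculation, and it is taken one question at a time. Throughout, charges are IAO charges and bond orders are Wiberg bond orders in the IAO basis. Likewise, barriers are counted from the minimum at the reactant end of the path; unless something else is named they are given in electronic energy, in the gas phase, at B3LYP-D3(BJ)/def2-SVP. The path runs in one stage.

How high does the path climb on the way to the ring? The calculation gives a 24.6 kcal/mol barrier in electronic energy above the minimum at the reactant end of the path at B3LYP-D3(BJ)/def2-SVP in the gas phase. Beside it stands a 22.8 kcal/mol barrier in electronic energy above the minimum at the reactant end of the path at ωB97M-V/def2-TZVP//B3LYP-D3(BJ)/def2-SVP in the gas phase.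

Where does the transition state lie? The transition state comes at 6% of the stretch of the path in which the bonds change. The bond to look at is C1-O7. 6% into the stretch of the path in which the bonds change, the electronic energy at B3LYP-D3(BJ)/def2-SVP in the gas phase stands at 24.6 kcal/mol above the minimum at the reactant end of the path; C1-O7 is 2.02 Å long (bond order 0.36).

How far has the bond change come at the transition state? Judged by how far the bond change has come at the transition state, 10% (under 40% early, over 60% late), the transition state is early; the per cent of the stretch says where it lies on the way, which is another measure.

At what place on the path does C1-O7 reach the middle of its change? C1-O7 reaches half of its change at 40% of the stretch of the path in which the bonds change.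

The atoms to look at next are again C1 and O7. 73% into the stretch of the path in which the bonds change, the electronic energy at B3LYP-D3(BJ)/def2-SVP in the gas phase stands at 4.7 kcal/mol above the minimum at the reactant end of the path; C1-O7 is 1.62 Å long (bond order 0.80). At 73% of that stretch the path is not yet at its end: the energy there lies 23.2 kcal/mol above the minimum at the product end of the path. The step has a reaction energy in electronic energy between the minima at the two ends of the path at B3LYP-D3(BJ)/def2-SVP in the gas phase that comes to -18.5 kcal/mol.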